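`C[c:1]1[n:11][n:2][cH:8][n:4][n:10]1.C1CC1[CH:9]=[CH2:7]>>C[C@@:1]12[N:11]=[N:2][C@@H:8]([N:4]=[N:10]1)[CH2:7][C@H:9]2C1CC1`

`C[c:1]1[n:11][n:2][cH:8][n:4][n:10]1.FC(F)(F)[CH:9]=[CH2:7]>>C[C@@:1]12[N:11]=[N:2][C@@H:8]([N:4]=[N:10]1)[CH2:7][C@@H:9]2C(F)(F)F`

One class holds both reactions shown: taken from left to right as drawn, either one is a Diels-Alder reaction of an azine with an alkene or allene.

One group separates the two reactions: the cyclopropyl member carries a cyclopropyl group on C9 where the trifluoromethyl member carries a trifluoromethyl group. On the left-hand side of each stand two molecules. One is common to both, a six-membered ring of C1, N11, N2, C8, N4 and N10 with a methyl group on C1 and a hydrogen on C8. The other is an alkene whose double bond joins C9 to the methylene end C7. The right-hand side holds one molecule, a bicyclic product in which three two-atom bridges link C1 and C8: N11-N2, N10-N4 and C9-C7. It has two bonds that the left-hand side lacks, C1-C9 and C8-C7. The C9-C7 double bond is gone: C9-C7 drops to a single bond. In the ring, C1-N10, C1-N11, N4-C8 and N2-C8 each drop to a single bond, while N10-N4 and N11-N2 each rise to a double bond. The changed group sits directly on C9 on both sides: on the left on an alkene carbon, on the right on a ring carbon bonded to C1 and C7.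

The same structures, those optimised at B3LYP-D3(BJ)/def2-SVP, are used at both levels; for both members the reaction energy is taken between the separate, relaxed molecules of the two sides, right-hand side less left-hand side; neither the kind of energy nor the medium changes: each number is an electronic reaction energy in the gas phase; reaction energies are ranked with their signs, the more negative being the lower, and not ranked at 1.0 kcal/mol or less apart.

The reaction energies at B3LYP/def2-SVP are -12.4 kcal/mol (the cyclopropyl member) and -13.8 kcal/mol (the trifluoromethyl member); the trifluoromethyl member's reaction energy is the lower of the two, by 1.4 kcal/mol.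

At B3LYP-D3(BJ)/def2-SVP the reaction energy of the cyclopropyl member is -22.2 kcal/mol and that of the trifluoromethyl member -22.8 kcal/mol: a difference of 0.6 kcal/mol, too close to call.

Run the trifluoromethyl member's reaction forwards and the cyclopropyl member's backwards, on paper: the energy of that exchange is the trifluoromethyl member's reaction energy less the cyclopropyl member's.

On going from B3LYP/def2-SVP to B3LYP-D3(BJ)/def2-SVP the reaction energy of the cyclopropyl member shifts by -9.8 kcal/mol, the one of the trifluoromethyl member by -9.0 kcal/mol: the difference goes from -1.4 kcal/mol to -0.6 kcal/mol, a change of 0.8 kcal/mol.

In this class, where 319 pairs of 277 reactions are counted, a pair's difference changes by a median of 1.0 kcal/mol, against 10.3 kcal/mol for a reaction energy alone, both as sizes; in eight pairs out of ten the change is 2.0 kcal/mol or less; a lower member can be named at B3LYP/def2-SVP in 261 pairs: at B3LYP-D3(BJ)/def2-SVP the same member is lower in 209, the other in 1, and the call is too close in 51; this pair is one of the pairs counted for the class.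

If a further pair from the class is to be judged, the difference at B3LYP-D3(BJ)/def2-SVP can be put equal to the one at B3LYP/def2-SVP, a rule that is off by 2.0 kcal/mol or less eight times out of ten; of the 261 ranked pairs the ranking survives in 209; for a single reaction energy the median shift is 10.3 kcal/mol: at least twice a difference's 1.0 kcal/mol; what is measured is the change of level, not the error of either level.

This pair's own difference changes by 0.8 kcal/mol between the two settings, within the rule's 2.0 kcal/mol; and a ranking is possible at B3LYP/def2-SVP (the trifluoromethyl member lower) but not at B3LYP-D3(BJ)/def2-SVP.

How often such an estimate holds was counted on some computed cases of the class; for further cases it may hold less often.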